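Which bonds change, and between which atoms, in this step: `CCC/C(C)=[C:2]1\[CH2:9][C:8](=O)[O:7]1>>CCCC(C)=[C:2]=[CH2:9].O=[C:8]=[O:7]`?

As drawn, from left to right, this step is a loss of carbon dioxide from a 4-alkylidene beta-lactone to an allene.

Two bonds break, C9-C8 and O7-C2. Both belong to the four-membered ring of the lactone on the left, whose members are C2, C9, C8 and O7. The other two ring bonds are single on the left. C9-C2 rises to a double bond. C8-O7 rises to a double bond as well. No bond forms between atoms that start apart. Around the ring, C2 carries a double bond outside the ring to a carbon bearing a methyl group and a propyl group. C9 is a methylene carbon with two hydrogens. C8 is the carbonyl carbon, double-bonded to an oxygen outside the ring. On the right stand two separate molecules. One is the allene, with C2 between C9 and the carbon bearing the methyl and propyl groups. The other is carbon dioxide, in which C8 holds O7 and the carbonyl oxygen.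

The geometries are those optimised in the gas phase, and a solvent model enters by single-point energies on them; every barrier is taken from the reactant at its lowest located minimum; barriers are told in electronic energy, at B3LYP-D3(BJ)/def2-SVP. This step's barrier is 45.1 kcal/mol in the gas phase and 43.2 kcal/mol in a conductor-like polarizable continuum model of toluene, a shift of -1.9 kcal/mol with the change of medium. In the class as counted, 60 steps, eight of ten shifts lie from -1.9 kcal/mol to -0.2 kcal/mol, around a median of -1.1 kcal/mol; this step belongs to those counted and lies at the lower edge of that span. With a further step of the class in view, take 1.1 kcal/mol off its barrier in the gas phase to estimate the one in the conductor-like model of toluene; that estimate has a margin of 0.9 kcal/mol, the farthest that the span runs from its median; such a margin leaves the continuum model's own error aside; more than half of the median shift is margin here (0.9 kcal/mol of 1.1 kcal/mol): the direction carries to a further step, the size much less so. Carried out on this step, the rule gives 45.1 kcal/mol less 1.1 kcal/mol, that is 44.0 kcal/mol, and the calculation in the conductor-like model of toluene has 43.2 kcal/mol; the two lie 0.8 kcal/mol apart, inside the margin; without the 1.1 kcal/mol of the rule the gap is 1.9 kcal/mol.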